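`C[O:3][CH:7](N)[CH2:4][OH:1]`

You have bonds to make and bonds to break, and their labels are C7-O1, C4-O3, C7-O3 and C4-O1 in `C[O:3][CH:7](N)[CH2:4][OH:1]>>C[O:3][CH2:4][CH:7](N)[OH:1]`. Two carbon-oxygen bonds form and two carbon-oxygen bonds break: this step and the other members of its class, steps that start from one molecule, taken from two public data sets and computed anew, share this pattern of bonds. Of a structure only the changing bonds, and which of them have an atom in common, decide on membership; 9 non-hydrogen atoms is the largest member's size. What are you looking at? The reactant is an open chain of two carbons, C7 and C4. C7 carries O3, an amino group and one hydrogen, and O3 carries a methyl group, which makes a methoxy group. C4 carries O1 and two hydrogens, and O1 carries a hydrogen, which makes a hydroxyl group. Which bonds go? C7-O3 breaks, and the methoxy oxygen comes off C7. C4-O1 breaks, and the hydroxyl oxygen comes off C4. Which bonds come? C7-O1 forms, and C4-O3 forms. What do you have at the end? The product is an isomer of the reactant in which C7 now bears a hydroxyl group beside its amino group, and C4 now bears the methoxy group. Each of the four atoms C7, C4, O1 and O3 stands in two of the changing bonds. At the saddle point these reacting atoms form a ring of four atoms. The geometries come from B3LYP-D3(BJ)/def2-SVP; the barriers, electronic energies in the gas phase, count from the minimum at the reactant end of the path. This step's barrier reads 86.6 kcal/mol at M06-2X/def2-TZVP and 81.4 kcal/mol at ωB97M-V/def2-TZVP, a move by -5.2 kcal/mol. Eight of ten of the 127 steps of its class computed alike show a move between -6.3 kcal/mol and -3.8 kcal/mol, with a median of -5.4 kcal/mol: this step lies inside that span. A next step of this class computed alike: its barrier at M06-2X/def2-TZVP plus the class's median, give or take 1.6 kcal/mol, is what to expect at ωB97M-V/def2-TZVP: it held in eight of ten or more of these steps. This step's own barriers, 86.6 kcal/mol at M06-2X/def2-TZVP and 81.4 kcal/mol at ωB97M-V/def2-TZVP, differ by 5.2 kcal/mol; with the median added the sum reads 81.2 kcal/mol and misses by 0.2 kcal/mol: within the allowance. This step is one of the 127 steps counted.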